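How high is the barrier for this step? Turn to the drawing. `[Pd+:3](<-[OH:5][B-:4]1(OCCO1)[c:1]1ccc(F)cc1)(<-[P:6](C1CCCCC1)(C1CCCCC1)C1CCCCC1)[c:2]1n(nc2ccc(O)cc12)-c1ccc(cc1)O>>[Pd:3](<-[OH:5][B:4]1OCCO1)([c:2]1n(nc2ccc(cc12)O)-c1ccc(cc1)O)(<-[P:6](C1CCCCC1)(C1CCCCC1)C1CCCCC1)[c:1]1ccc(cc1)F` The step is a transmetalation from a bound boronate. Palladium Pd3 carries a positive charge and holds the hydroxyl oxygen O5, the phosphorus P6 and the indazolyl carbon C2. P6 belongs to tricyclohexylphosphine. Boron B4 carries a negative charge and holds O5, the carbon C1 of the fluorophenyl ring, and the oxygens of a five-membered ring with an ethylene bridge. One bond is made, Pd3-C1, and one is lost, C1-B4. The source is the neural network potential OrbMol v2.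

The forecaster, working from the drawing alone, saw a three-coordinate palladium cation tied to a tetrahedral boronate through the hydroxyl bridge, with the site opposite the phosphine open for the electron-rich ipso carbon C1 to slide into, through a four-membered ring of Pd3, O5, B4 and C1. It judged the C1-B4 bond already weak and polarised by four-coordinate boron, and the palladium strongly electrophilic, which pointed to a modest barrier. It held that ring strain and the crowding from the cyclohexyl groups and the indazolyl carbon C2 would keep the step from being trivial, while the para fluorine would matter little. It then reasoned that in the gas phase the aryl shift neutralises the separated charges, trades a boron-aryl bond for a strong palladium-aryl bond and leaves a planar dioxaborolane stabilised by oxygen donation, a strong driving force downhill. Against that it set the weak dative O5 opposite the strongly donating C2 and the two aryl groups cis to each other, which hand some energy back. For the saddle point it pictured an early to central geometry, with the forming bond still stretched beyond its final length and the breaking bond only moderately extended.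

The zero is the starting form, the scale gas-phase electronic energy. The calculation gives a 12.9 kcal/mol barrier. Only one starting conformer was followed. For the barrier the guess was 13.0 kcal/mol, 0.1 kcal/mol too high. The second minimum sits 4.7 kcal/mol above the first, and the step carries a return barrier of 8.2 kcal/mol. On end minus start the forecaster said -14.0 kcal/mol, which is 18.7 kcal/mol too low.

The geometry comes next. At the transition state the four atoms on Pd3 pair off, C1 across from P6 and O5 across from C2. Pd3-C1 reads 2.13 Å at the transition state, against 2.34 Å in the form it leaves and 2.05 Å in the form it reaches. For the forming bond the guess was 2.28 Å, 0.15 Å too long. C1-B4 is 1.65 Å in the form it leaves and 2.07 Å at the transition state. For the breaking bond the guess was 1.80 Å, 0.27 Å too short. B4-O5 goes from 1.54 Å in the form it leaves to 1.45 Å at the transition state and to 1.39 Å in the form it reaches, and the sum of the three oxygen-boron-oxygen angles at B4 goes from 328° in the form it leaves to 345° at the transition state and to 360° in the form it reaches. The potential mimics ωB97M-V/def2-TZVPD. The angle C2-Pd3-C1 goes from 103° in the form it leaves to 90° at the transition state and to 84° in the form it reaches, and the angle P6-Pd3-C1 is 170° at the transition state and 169° in the form it reaches. Only this step of the coupling was computed, starting from the bound boronate.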